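Question: for the step `Fc1ccccc1[C:4]([CH:7]=[CH2:6])=[N+:8]=[N-:9]>>Fc1ccccc1[C:4]1=[CH:7][CH2:6][N:9]=[N:8]1`, how high is the barrier, how long is the new bond at the transition state, and where on the path does that transition state stand?

The forecaster reasoned that the diazo group was already a high-energy, polarized unit and, probably mistakenly, that its terminal nitrogen N9 was nucleophilic (the nucleophilic end of a diazo compound is the carbon). It reasoned that N9 could swing onto the vinyl terminus C6 in a pericyclic closure through a cyclic, delocalized transition state. The forecaster expected the unsubstituted terminus C6 to offer N9 an open approach. The forecaster judged that the ortho-fluorophenyl group on C4 would have only a small effect on the barrier. The forecaster argued that the closure should be strongly exothermic, since it would relieve the diazo character and form a stable cyclic azo unit. It concluded that a high-energy starting point and a strongly exothermic closure should keep the barrier down. The forecaster reasoned that a strongly exothermic, concerted closure should pass through an early transition state, with the forming carbon-nitrogen bond still long.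

The step drawn here, read from left to right, is a 1,5-electrocyclisation of a vinyldiazo compound to a 3H-pyrazole.

Now the structures as drawn. In the reactant `Fc1ccccc1[C:4]([CH:7]=[CH2:6])=[N+:8]=[N-:9]` the diazo carbon C4 carries the ortho-fluorophenyl ring, the vinyl group and N8, and N9 is the terminal nitrogen bonded to N8. The fluorine stands on the ring carbon next to the one bonded to C4. The vinyl group runs from C7, bonded to C4, to the methylene end C6. In the reactant C6 and N9 are joined through C7, C4 and N8, so the new bond links the two ends of a five-atom chain. The product `Fc1ccccc1[C:4]1=[CH:7][CH2:6][N:9]=[N:8]1` holds a five-membered ring. The bond C6-N9 forms, C7-C4 rises to a double bond, and C6-C7 and C4-N8 each drop to a single bond. The formal charges of the diazo unit, plus on N8 and minus on N9, are gone in the product.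

The geometry comes next, beginning with the new bond. For the closed ring the calculation has a C6-N9 distance of 1.47 Å at the product end of the path. The optimised transition state has a C6-N9 distance of 2.21 Å at the transition state. The forecast of 2.20 Å for C6-N9 was 0.01 Å too short, which counts as a hit.

The bond orders are of Wiberg's kind, in the IAO basis and the charges are IAO charges, at B3LYP-D3(BJ)/def2-SVP. On that scale, how far have the bonds come at the saddle point? The new bond shows a C6-N9 bond order of 0.43 at the transition state, and C6-N9 stands at 38% of its change in bond order. Along the carbon chain and in the diazo unit the structure has a C7-C4 bond order of 1.38, a C6-C7 bond order of 1.47 and an N8-N9 bond order of 2.13. As to the place of the transition state on the path, the blind forecast that the transition state would be early holds: this is an early transition state.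

The energies remain. Unless something else is named, an energy here is an enthalpy at ωB97M-V/def2-TZVP on geometries from B3LYP-D3(BJ)/def2-SVP in the gas phase, and a barrier is counted from the reactant at its lowest located minimum. For the overall step the calculation arrives at a -16.3 kcal/mol reaction energy in enthalpy between the separate, relaxed molecules of the two sides at ωB97M-V/def2-TZVP//B3LYP-D3(BJ)/def2-SVP in the gas phase.

Does the surrounding medium alter the climb? Going from the gas phase to the SMD (solvation model based on density) continuum model of acetonitrile at B3LYP-D3(BJ)/def2-SVP, in electronic energy, moves the barrier, counted from the reactant at its lowest located minimum, by 0.4 kcal/mol, which counts as about the same. One more medium belongs here. Going from the gas phase to the SMD (solvation model based on density) continuum model of toluene at B3LYP-D3(BJ)/def2-SVP, in electronic energy, moves the barrier, counted from the reactant at its lowest located minimum, by 0.4 kcal/mol, which counts as about the same.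

What remains is the height of the barrier itself. Keeping the structures of the saddle point and of the minima on both sides as B3LYP-D3(BJ)/def2-SVP gave them, the barrier in enthalpy above the reactant at its lowest located minimum in the gas phase is 21.1 kcal/mol at B3LYP-D3(BJ)/def2-SVP, 19.3 kcal/mol at B3LYP-D3(BJ)/6-31G(d), 23.6 kcal/mol at M06-2X/6-31G(d), 21.2 kcal/mol at PBE0-D3(BJ)/def2-SVP and 22.7 kcal/mol at ωB97M-V/def2-TZVP. The blind forecast of 18.0 kcal/mol for the barrier in enthalpy above the reactant at its lowest located minimum at ωB97M-V/def2-TZVP//B3LYP-D3(BJ)/def2-SVP in the gas phase was 4.7 kcal/mol too low.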